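The question is what happens to the barrier and to the transition state when the isopropyl group on the phenyl ring of an aryl tetrazole is exchanged for a 4-pyridyl group.

The isopropyl member is drawn as `CC(C)c1ccccc1-[c:1]1[n:9][n:5][n:2](C)[n:4]1>>CC(C)c1ccccc1[C:1]#[N+:4][N-:2]C.[N:9]#[N:5]` and the 4-pyridyl member as `C[n:2]1[n:5][n:9][c:1](-c2ccccc2-c2ccncc2)[n:4]1>>C[N-:2][N+:4]#[C:1]c1ccccc1-c1ccncc1.[N:5]#[N:9]`. In both, the ring carbon C1 carries the phenyl ring and N2 carries the methyl group. These two groups are common to the pair. The bonds C1-N9 and N2-N5 break, and N5 and N9 leave as dinitrogen. The changed group sits on the phenyl carbon next to the one bonded to C1. It is bonded to none of the reacting atoms.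

The forecaster reasoned that the effect of this group reaches C1 only through the phenyl ring and through the twist on the phenyl-tetrazole bond. It expected both groups to turn the phenyl ring out of the tetrazole plane in a like way. The forecaster assumed that the 4-pyridyl group would be mildly withdrawing and the isopropyl group mildly releasing. It thought that a withdrawing influence would help a little at the carbon end of the forming dipole. The forecaster concluded that the two barriers would be essentially equal, with a tiny edge for the pyridyl member.

Unless something else is named, an energy here is an electronic energy at ωB97M-V/def2-TZVP on geometries from B3LYP-D3(BJ)/def2-SVP in the gas phase, and a barrier is counted from the minimum at the reactant end of the path. The blind forecast that the two barriers would come out about the same does not hold: the barrier in electronic energy above the minimum at the reactant end of the path at ωB97M-V/def2-TZVP//B3LYP-D3(BJ)/def2-SVP in the gas phase for the isopropyl member, 49.3 kcal/mol, is lower than that for the 4-pyridyl member, 50.5 kcal/mol. Concerning the size of the difference, the blind forecast of 0.6 kcal/mol for the gap between the two barriers in electronic energy above the minimum at the reactant end of the path at ωB97M-V/def2-TZVP//B3LYP-D3(BJ)/def2-SVP in the gas phase came out 0.6 kcal/mol too small. Read from one member to the other in the calculation, the barrier in electronic energy above the minimum at the reactant end of the path at ωB97M-V/def2-TZVP//B3LYP-D3(BJ)/def2-SVP in the gas phase of the isopropyl member lies 1.2 kcal/mol below that of the 4-pyridyl member.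

The next thing to examine is the transition state of each member. Charges are IAO charges and bond orders are Wiberg bond orders in the IAO basis, at B3LYP-D3(BJ)/def2-SVP. For C1-N9, N2-N5 and the atoms they join, the two members are about the same in the mean share of their change in bond order that the two breaking bonds have made, the charge on C1, the charge on N2, the charge on N5, the charge on N9 and the synchronicity, all at the transition state. As for the position on the path, the transition state is late in both members. At the end of the step, where the drawn products stand, the reaction energy in electronic energy between the minima at the two ends of the path at ωB97M-V/def2-TZVP//B3LYP-D3(BJ)/def2-SVP in the gas phase for the 4-pyridyl member, 23.6 kcal/mol, and that for the isopropyl member, 23.3 kcal/mol, are about the same.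

The geometry's own method comes last. The isopropyl member comes to a barrier for the isopropyl member of 42.1 kcal/mol in electronic energy above the minimum at the reactant end of the path at B3LYP-D3(BJ)/def2-SVP in the gas phase. The 4-pyridyl member comes to a barrier for the 4-pyridyl member of 42.0 kcal/mol in electronic energy above the minimum at the reactant end of the path at B3LYP-D3(BJ)/def2-SVP in the gas phase.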